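Start at the reactant end of the path, with the open chain `FC(F)(F)/[N:1]=[CH:7]/[CH:6]=[N+:5]=[N-:2]`. I read this the way I read a scheme at my desk: walk along the atoms, then find what is new. A trifluoromethyl group is bonded to N1. N1 is double-bonded to C7, which carries one hydrogen. C7 is joined by a single bond to C6, which also carries one hydrogen. C6 is double-bonded to N5, and N5 is double-bonded to N2, the terminal atom of the chain. As drawn, N5 bears a formal positive charge and N2 a formal negative charge.

The whole step is drawn as `FC(F)(F)/[N:1]=[CH:7]/[CH:6]=[N+:5]=[N-:2]>>FC(F)(F)[n:1]1[n:2][n:5][cH:6][cH:7]1`. As drawn, from left to right, this step is a ring closure of an alpha-diazoimine to a 1,2,3-triazole.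

The drawn product has a five-membered ring. Going round it, N1 has N2 as a neighbour, N2 has N5, N5 has C6, C6 has C7, and C7 leads back to N1. The trifluoromethyl group stays on N1. One bond forms, N1-N2, and it joins the two ends of the chain. Charges are IAO charges and bond orders are Wiberg bond orders in the IAO basis. C7-C6, C6-N5, N1-C7 and N5-N2 stay in place on both sides of the arrow, with their bond orders changing in the step.

That leaves plain things to ask. How high is the climb from the open chain? Where along the path does the transition state lie? Where does the new bond reach the midpoint of its change? How many stages does the path have? And where do the two ends of the path stand in energy?

A word on the numbers: what follows is electronic energy at B3LYP-D3(BJ)/def2-SVP in the gas phase wherever nothing else is named, with each barrier counted from the minimum at the reactant end of the path.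

The atoms to watch are N1 and N2, the two chain ends that have to meet. Look at that contact near the start of the stretch. 2% into the stretch of the path in which the bonds change, the electronic energy at B3LYP-D3(BJ)/def2-SVP in the gas phase stands at 7.2 kcal/mol above the minimum at the reactant end of the path; N1-N2 is 2.55 Å long (bond order 0.14).

Now the top of the climb. The transition state lies at 45% of the stretch of the path in which the bonds change. Judged by how far the bond changes have come, the transition state is early. The climb comes out as a barrier in electronic energy above the minimum at the reactant end of the path at B3LYP-D3(BJ)/def2-SVP in the gas phase that comes to 10.4 kcal/mol. Right beside it stands a barrier in electronic energy above the minimum at the reactant end of the path at ωB97M-V/def2-TZVP//B3LYP-D3(BJ)/def2-SVP in the gas phase that comes to 12.0 kcal/mol.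

Where does the new bond reach the midpoint of its change? N1-N2 reaches half of its change at 63% of the stretch of the path in which the bonds change. And how many stages are there? The path runs in one stage.

Now go to the far part of the stretch and look at the same contact once more. 97% into the stretch of the path in which the bonds change, the electronic energy at B3LYP-D3(BJ)/def2-SVP in the gas phase stands at 3.4 kcal/mol below the minimum at the reactant end of the path; N1-N2 is 1.44 Å long (bond order 1.11). At 97% of that stretch the path is not yet at its end: the energy there lies 5.4 kcal/mol above the minimum at the product end of the path. The step has a -8.8 kcal/mol reaction energy in electronic energy between the minima at the two ends of the path at B3LYP-D3(BJ)/def2-SVP in the gas phase.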